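In the reaction as drawn, `CC(=O)[N:7]=[S@:4](c1ccccc1)[CH2:9][C:6](C)=[CH2:3]>>CC(=O)[N:7]([CH2:3][C:6](C)=[CH2:9])[S:4]c1ccccc1`, the sulfur S4 of the left-hand molecule carries a phenyl ring, the methylene carbon C9 and the nitrogen N7, and N7 bears an acetyl group. The step drawn here, read from left to right, is a [2,3] rearrangement of an allyl sulfilimine to an N-allyl sulfenamide. The reactant has S4 drawn with a double bond to N7, and the drawing marks a defined configuration at this sulfur. C9 is joined to C6, a carbon that carries a methyl group and is double-bonded to the terminal methylene carbon C3. Both C3 and C9 bear two hydrogens as drawn, and C6 stands between them. In the product, N7 is bonded to three partners: the carbonyl carbon of the acetyl group, S4 and C3. S4 is bonded to two partners, N7 and the phenyl ring, and the drawing marks no configuration there. The new bond on the product side is C3-N7, which joins the terminal methylene carbon of the reactant to nitrogen. C9-S4 breaks, which leaves C9 with no bond to sulfur. C3-C6 drops to a single bond, and C6-C9 rises to a double bond. C9 is the terminal methylene carbon of the product's alkene, and C3 is the methylene carbon on nitrogen. The sulfur-nitrogen bond, drawn double in the reactant, is drawn single in the product. Reaction energies are differences between the reactant and the product, each at its lowest located minimum; the comparison is of electronic energies in the gas phase; the geometries come from B3LYP-D3(BJ)/def2-SVP and stay the same at both levels. At M06-2X/def2-TZVP this step's reaction energy is -24.8 kcal/mol; at ωB97M-V/def2-TZVP it is -22.9 kcal/mol; the shift is +1.9 kcal/mol. For this class (70 counted steps), the median shift is +1.2 kcal/mol and eight of ten fall between +0.4 kcal/mol and +1.8 kcal/mol; this step, one of those counted, lies over that span. Given a further step of the class, the estimate of the reaction energy at ωB97M-V/def2-TZVP is the value at M06-2X/def2-TZVP plus 1.2 kcal/mol, usually to within 0.8 kcal/mol, as far as that span reaches from the median; the margin tells how well the one level can stand in for the other in this class, not how accurate either is; the margin, 0.8 kcal/mol, is more than half of the median's 1.2 kcal/mol: the rule tells which way the reaction energy shifts rather than by how much. Applied to this step, the rule turns -24.8 kcal/mol into -23.6 kcal/mol (plus 1.2 kcal/mol); the calculation at ωB97M-V/def2-TZVP has -22.9 kcal/mol, a gap of 0.7 kcal/mol, inside the margin; taken over unchanged, the value at M06-2X/def2-TZVP would lie 1.9 kcal/mol from the one at ωB97M-V/def2-TZVP; since the margin is the span's longer side, a step beyond the end nearer the median can still lie inside it.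

How often such an estimate holds was counted on some computed cases of the class; for further cases it may hold less often.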